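`Br/[CH:2]=[CH:6]/[CH:5]=[CH2:9].CC(=O)/[CH:1]=[CH:3]/C(F)(F)F`

The bonds to make start at C9 and C2 of `Br/[CH:2]=[CH:6]/[CH:5]=[CH2:9]` and end at C1 and C3 of `CC(=O)/[CH:1]=[CH:3]/C(F)(F)F`. C9 is the methylene end of the diene and C2 carries the bromine; on the other molecule C1 carries the acetyl group and C3 the trifluoromethyl group. Two pairings are open. On the meta paths C9-C1 and C2-C3 form, as drawn in `Br/[CH:2]=[CH:6]/[CH:5]=[CH2:9].CC(=O)/[CH:1]=[CH:3]/C(F)(F)F>>CC(=O)[C@H:1]1[CH2:9][CH:5]=[CH:6][C@H:2](Br)[C@@H:3]1C(F)(F)F`. On the ortho paths C9-C3 and C2-C1 form, as drawn in `Br/[CH:2]=[CH:6]/[CH:5]=[CH2:9].CC(=O)/[CH:1]=[CH:3]/C(F)(F)F>>CC(=O)[C@@H:1]1[C@@H:2](Br)[CH:6]=[CH:5][CH2:9][C@H:3]1C(F)(F)F`. In either pairing C5-C6 rises to a double bond, while C9-C5, C6-C2 and C1-C3 each drop to a single bond. The reacting atoms form a ring of six atoms at each transition state.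

Each pairing also comes in two shapes, named by the acetyl group: endo has it pointing towards the diene's two inner carbons, exo away from them. That makes four paths from one pair of molecules: exo meta, endo meta, exo ortho and endo ortho. What has to be known? How far has each new bond come at each saddle point? How high is each barrier? Does the pairing separate the barriers, or the shape, or both?

Bond orders are Wiberg bond orders in the IAO basis and charges are IAO charges, at B3LYP-D3(BJ)/def2-SVP.

A length has to be tied to its atoms. On the meta paths, C9-C1 joins the methylene end to the carbon bearing the acetyl group, and C2-C3 joins the bromine carbon to the carbon bearing the trifluoromethyl group. Which of these two is the shorter at the saddle point? For the exo shape, C9-C1 at the transition state of the exo meta path, 2.34 Å, is longer than C2-C3, 2.16 Å. For the endo shape, C9-C1 at the transition state of the endo meta path, 2.28 Å, is longer than C2-C3, 2.24 Å.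

On the ortho paths the partners swap: C9-C3 joins the methylene end to the trifluoromethyl carbon, and C2-C1 joins the bromine carbon to the acetyl carbon. What do these two structures show? The calculation has 2.07 Å for C9-C3 and 2.52 Å for C2-C1 at the transition state of the exo ortho path, and beside it 2.09 Å for C9-C3 and 2.50 Å for C2-C1 at the transition state of the endo ortho path.

Does the charge on the reacting carbons differ between the two pairings? Take the two exo paths. C9 carries -0.24 e on C9 at the transition state of the exo ortho path, set against -0.25 e on C9 at the transition state of the exo meta path. The carbon bearing the trifluoromethyl group carries -0.15 e on C3 at the transition state of the exo ortho path, set against -0.16 e on C3 at the transition state of the exo meta path.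

Now the heights, and with them the terms they are given in. The level here is ωB97M-V/def2-TZVP//B3LYP-D3(BJ)/def2-SVP in the gas phase and the kind of energy electronic energy, save where another is named; a barrier is measured from the separated molecules. For the four paths, in rising order of the barrier in electronic energy above the separated molecules at ωB97M-V/def2-TZVP//B3LYP-D3(BJ)/def2-SVP in the gas phase: the endo ortho path, 13.0 kcal/mol, and the exo ortho path, 13.3 kcal/mol, about the same; the endo meta path, 16.0 kcal/mol, and the exo meta path, 16.0 kcal/mol, about the same.

How far apart are the two ortho shapes? The barrier in electronic energy above the separated molecules at ωB97M-V/def2-TZVP//B3LYP-D3(BJ)/def2-SVP in the gas phase of the endo ortho path and that of the exo ortho path lie 0.3 kcal/mol apart, which counts as about the same. Can one of the two be named? The endo ortho path and the exo ortho path lie too close to name a winner.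

How wide is the gap across the pairings? The barrier in electronic energy above the separated molecules at ωB97M-V/def2-TZVP//B3LYP-D3(BJ)/def2-SVP in the gas phase of the endo meta path lies 3.0 kcal/mol above that of the endo ortho path. Taken against the other meta shape, the barrier in electronic energy above the separated molecules at ωB97M-V/def2-TZVP//B3LYP-D3(BJ)/def2-SVP in the gas phase of the endo ortho path lies 3.0 kcal/mol below that of the exo meta path.

Where along the reaction do these saddle points stand? The transition state is early in all four paths. Which new bond has come further on the ortho paths? C9-C3 is further along than C2-C1 at the transition state of the exo ortho path, and at the transition state of the endo ortho path, C2-C1 is less advanced than C9-C3.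

And the reaction energies, from one side of the arrow to the other? In rising order of the reaction energy in electronic energy between the separate, relaxed molecules of the two sides at ωB97M-V/def2-TZVP//B3LYP-D3(BJ)/def2-SVP in the gas phase: the exo ortho path, -51.5 kcal/mol; the endo meta path, -48.3 kcal/mol, and the exo meta path, -48.1 kcal/mol, and the endo ortho path, -47.5 kcal/mol, about the same.

What does the calculation behind the geometries give for the barriers? The ortho pairing comes to a 5.1 kcal/mol barrier in electronic energy above the separated molecules at B3LYP-D3(BJ)/def2-SVP in the gas phase on the endo ortho path, beside a 5.3 kcal/mol barrier in electronic energy above the separated molecules at B3LYP-D3(BJ)/def2-SVP in the gas phase on the exo ortho path. The meta pairing comes to an 8.7 kcal/mol barrier in electronic energy above the separated molecules at B3LYP-D3(BJ)/def2-SVP in the gas phase on the endo meta path, beside an 8.8 kcal/mol barrier in electronic energy above the separated molecules at B3LYP-D3(BJ)/def2-SVP in the gas phase on the exo meta path.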